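What could the forecaster see, and what could it not? It saw the structures and the two bonds that change; it saw no energy and no length. The step as drawn is `COc1nc(-c2cccc(-c3ccccc3)c2C)ccc1C[N:5](CCC[CH2:9][Br:6])[C@H](C)CO>>COc1nc(-c2cccc(-c3ccccc3)c2C)ccc1C[N+:5]1([C@H](C)CO)CCC[CH2:9]1.[Br-:6]`. In kind, the step is a cyclisation in which an amine displaces bromide from its own chain. The reactant is a neutral molecule, with Br6 on C9 at the far end of a chain of four carbons on N5. The products are a cation with a five-membered ring and a bromide anion. The new bond N5-C9 forms and C9-Br6 breaks.

What has to be known? Three items can be checked: the height of the barrier and the lengths of N5-C9 and C9-Br6 at the saddle point. The forecaster reasoned that charge must separate in this step. It expected that separation to make the transition state late and costly. The tether should keep the approach at C9 from being collinear, and the forecaster thought this bend would cost a little energy. The alkyl groups on the nitrogen should help carry the positive charge, and the large aromatic substituent could help as well. The forecaster judged that the hydroxyl group might reach the departing bromide and ease the growing negative charge. Some of that contact might exist in the reactant, which would limit the gain. A late transition state would have C9-Br6 stretched a good deal and N5-C9 fairly short.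

Now the numbers, and first what stands behind them. The neural network potential OrbMol v2 provided both geometries and energies. Throughout, counting starts at the starting minimum, with gas-phase electronic energy, where nothing else is named.

How high is the climb? The computation yields a 24.0 kcal/mol barrier. The blind forecast of 22.0 kcal/mol for the barrier was 2.0 kcal/mol too low. And what is the energy balance of the whole step? The two sides give a reaction energy that comes to 0.0 kcal/mol between the minima at either end, the products lying together as an ion pair. One starting conformer stands behind the barrier.

How far has each bond changed at the transition state? GFN2-xTB yielded the bond orders, of Wiberg's kind. The two values are an N5-C9 bond order of 0.34 at the transition state and a C9-Br6 bond order of 0.53.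

What do the lengths say? For the breaking bond, the optimised structures have C9-Br6 measuring 1.95 Å at the reactant end and C9-Br6 at 2.51 Å in the transition state. The guess of 2.55 Å for C9-Br6 turned out 0.04 Å too long. For the forming bond, the computed geometries give N5-C9 of length 1.53 Å at the path's end and N5-C9 at 2.04 Å at the transition state. The guess of 2.05 Å for N5-C9 came out 0.01 Å too long. The potential was built to copy ωB97M-V/def2-TZVPD.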